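I start from the structures: `C[C:1]#[CH:8].COC(OC)[S:6][OH:4]>>COC(OC)[S@:6](/[CH:8]=[CH:1]/C)=[O:4]`.

The forecaster thought first of a cyclic arrangement that would deliver sulfur and the hydroxyl hydrogen to the two alkyne carbons. As drawn, from left to right, this step is a syn addition of a sulfenic acid to an alkyne over five centres, giving the vinyl sulfoxide. Partner A is `[CH:8]#[C:1]C`, which bears C1 and C8, and partner B is `COC(OC)[S:6][OH:4]`, which bears O4, S6 and H4.

I read the drawing before anything else. C1 carries the methyl group. C8 is the terminal alkyne carbon. S6 sits on the carbon with the two methoxy groups, and it also carries O4. O4 carries H4. Two bonds form and one breaks: C8-S6 and C1-H4 form, O4-H4 breaks. The hydrogen has to travel from oxygen to carbon. C1 and C8 stay joined, by a double bond in the product. In the product S6 still carries O4, now drawn doubly bonded. That is the whole change as drawn, and I hold on to it.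

Now I follow the forecaster, one thought at a time. The forecaster reasoned that H4 would still be largely bound to oxygen at the saddle point. That should leave O4-H4 stretched only moderately. C1-H4 should still be long there. The forecaster judged that the triple bond must bend and rehybridise before either new bond is well formed. The saddle point should therefore sit midway along the path. The forecaster argued that the two methoxy groups should make the sulfur less electron-rich. That should add to the barrier. The forecaster reasoned that sulfenic acids add to alkynes readily on gentle heating, and it judged the climb from the complex by that ease.

Now the calculation. I begin with the saddle point itself. The structure has a single imaginary frequency of 882i cm-1. The path has a single stage.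

I go bond by bond, and I start with the bond that H4 leaves. The path begins with an O4-H4 distance of 0.98 Å at the reactant end of the path. Then comes an O4-H4 distance of 1.16 Å at the transition state. The forecast of 1.10 Å for O4-H4 came out 0.06 Å too short, which counts as a hit.

Next I go to the carbon that receives H4. The far end of the trip has a C1-H4 distance of 1.10 Å at the product end of the path. Back on the path, I find a C1-H4 distance of 1.46 Å at the transition state. The forecast of 1.50 Å for C1-H4 came out 0.04 Å too long, which counts as a hit.

Sulfur is the one atom left to place. For the sulfur-carbon contact I take a C8-S6 distance of 2.32 Å, and beside it a C8-S6 distance of 1.80 Å at the product end of the path.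

How far have the bonds come? Charges are IAO charges and bond orders are Wiberg bond orders in the IAO basis, at B3LYP-D3(BJ)/def2-SVP. The structure has C1-H4 with a bond order of 0.35 at the transition state, C8-S6 with a bond order of 0.41 and O4-H4 with a bond order of 0.52. Between the alkyne carbons I find C1-C8 with a bond order of 2.34. I turn those orders into progress. C1-H4 has covered 37% of the way to its product bond order. O4-H4 has covered 37% of the way to its product bond order. C8-S6 has covered 46% of the way to its product bond order. C1-H4 and O4-H4 are about equally far along at the transition state. The three forming and breaking bonds have made 40% of their change in bond order on average at the transition state. On the position of the saddle point, the blind forecast that the transition state would be central does not hold: the saddle point is early.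

What moves in the imaginary mode? Of the stretching of the three forming and breaking bonds in the imaginary mode, C1-H4 makes up 55%. Of the stretching of the three forming and breaking bonds in the imaginary mode, O4-H4 makes up 44%. Of the stretching of the three forming and breaking bonds in the imaginary mode, C8-S6 makes up 1%.

Charge moves as well, and I note it once. Partner B has given up 0.16 e of charge at the transition state, and partner A has taken up 0.16 e of charge at the transition state.

Now I come to the energies. Barriers are counted from the complex of the two partners; unless something else is named they are given in free energy (low modes after Grimme, 1 atm), in the gas phase, at ωB97M-V/def2-TZVP//B3LYP-D3(BJ)/def2-SVP. What does it cost to bend the two partners, and what comes back? The electronic distortion energy of partner A at B3LYP-D3(BJ)/def2-SVP in the gas phase, 19.1 kcal/mol, is smaller than that of partner B, 20.2 kcal/mol. Against that cost stands an electronic interaction energy of -27.7 kcal/mol between the two distorted partners at the transition state at B3LYP-D3(BJ)/def2-SVP in the gas phase. The step as a whole comes with a reaction energy of -18.8 kcal/mol in free energy (low modes after Grimme, 1 atm) between the minima at the two ends of the path at ωB97M-V/def2-TZVP//B3LYP-D3(BJ)/def2-SVP in the gas phase.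

One question remains, the barrier itself. Keeping the structures of the saddle point and of the minima on both sides as B3LYP-D3(BJ)/def2-SVP gave them, the barrier in free energy (low modes after Grimme, 1 atm) above the complex of the two partners in the gas phase is 19.4 kcal/mol at B3LYP-D3(BJ)/def2-SVP, 18.5 kcal/mol at B3LYP-D3(BJ)/def2-TZVP, 25.3 kcal/mol at M06-2X/6-311+G(d,p), 14.9 kcal/mol at PBE0-D3(BJ)/def2-TZVP and 22.1 kcal/mol at ωB97M-V/def2-TZVP. The blind forecast of 22.0 kcal/mol for the barrier in free energy (low modes after Grimme, 1 atm) above the complex of the two partners at ωB97M-V/def2-TZVP//B3LYP-D3(BJ)/def2-SVP in the gas phase came out 0.1 kcal/mol too low, which counts as a hit.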